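Start with what sits on the reacting atoms in `O=[C:5]1[CH2:2]/[C:6](=C/c2ccncc2)[O:1]1>>O=[C:5]=[CH2:2].C(c1ccncc1)=[C:6]=[O:1]`. The step drawn here, read from left to right, is a [2+2] cycloreversion of a 4-alkylidene beta-lactone to two ketenes. The reactant, `O=[C:5]1[CH2:2]/[C:6](=C/c2ccncc2)[O:1]1`, is a lactone built on a four-membered ring: C5, C2, C6 and O1 in turn, with O1 closing the ring onto C5. C5 is the acyl carbon, carrying the exocyclic carbonyl oxygen and bonded to C2 and to the ring oxygen O1. C2 is a plain methylene: two hydrogens, with C5 on one side and C6 on the other. C6 is bonded to C2 and O1 and carries the exocyclic double bond to a methine carbon. That methine carbon holds one hydrogen and the pyridine ring, which is attached through the ring carbon opposite its nitrogen. The pyridine ring has ring hydrogens at all its other carbons. O1 has two single bonds, one to C5 and one to C6.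

Two bonds of the four-membered ring break: C2-C6 and C5-O1. They are opposite edges of the ring and share no atom, so the ring splits into two fragments of two ring atoms each, C2 with C5 and O1 with C6. The two ring bonds that remain each gain a bond order: C2-C5 rises to a double bond, and O1-C6 rises to a double bond.

What is new in the products: C5 now bears two double bonds, to its carbonyl oxygen and to C2, in the unsubstituted ketene `C=C=O`, and C6 now bears two double bonds, to O1 and to the methine carbon, in the pyridine-bearing ketene `O=C=Cc1ccncc1`.

Counted from the reactant at its lowest located minimum; in this class one molecule passes through the saddle point; all at B3LYP-D3(BJ)/def2-SVP in the gas phase, the geometries and harmonic frequencies too. Zero-point energy is what a molecule's vibrations keep at absolute zero; a barrier takes in its change from starting point to saddle point. 43.5 kcal/mol in electronic energy, 41.0 kcal/mol with zero-point energy: a correction of -2.5 kcal/mol. 55 reactions of the class are counted: their median correction is -2.8 kcal/mol, and four of five run from -3.1 kcal/mol to -2.6 kcal/mol. Taking 2.8 kcal/mol off the electronic barrier of each of these reactions gave the one with zero-point energy to within 0.3 kcal/mol in at least four cases in five: the margin to keep. For this reaction the median correction gives 40.7 kcal/mol, the computed barrier 41.0 kcal/mol: a gap of 0.3 kcal/mol, inside the margin.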